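Let us put the reactant on the board, `[H]/N=[C:6](\C)[CH:9](O)[CH:1](C)[OH:7]`, and read what sits where. C6 is the imine carbon: it has a double bond to nitrogen, a methyl group, and a single bond to C9. C9 bears a hydroxyl group and is bonded to C1. C1 bears a methyl group and the hydroxyl oxygen O7. The products are the enol `C/[CH:1]=[CH:9]/O` and the imidic acid `[H]/N=[C:6](\C)[OH:7]`.

Which bonds have to change? C6-O7 forms. C9-C6 breaks. C1-O7 breaks. In the product the bond C9-C1 rises to a double bond. The four atoms C1, O7, C6 and C9 make up a ring of four at the saddle point, and the hydroxyl oxygen, bonded to C1 in the reactant, is bonded to C6 in the product.

What would one say from the drawing alone? The forecaster reasoned that a four-membered cyclic transition state is unfavourable, so the barrier should be high. The forecaster thought that the double bond to nitrogen makes C6 electrophilic, so that O7 could begin to bond to it. It reasoned that the hydroxyl group on C9 would stabilise the developing double bond, and that the methyl group on C1 would help with positive character there. The forecaster argued that a carbon-carbon bond must nonetheless be given up and one carbon-oxygen bond traded for another. For the geometry, the forecaster expected the carbon-carbon cleavage to be the advanced part. C9-C6 should be strongly stretched, it thought, while the new bond from O7 to C6 should still be long and only partial.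

Now the picture at the saddle point. For the three bonds that form or break, the calculation gives 1.59 Å for C6-O7 and 1.72 Å for C9-C6 and 1.95 Å for C1-O7 at the transition state. On the forming bond: the forecast of 1.85 Å for C6-O7 came out 0.26 Å too long. On the carbon-carbon bond: the forecast of 2.05 Å for C9-C6 came out 0.33 Å too long.

Distances alone do not tell us how far each bond has come, and for that we need bond orders. A word on what they are: the bond orders are of Wiberg's kind, in the IAO basis and the charges are IAO charges, at B3LYP-D3(BJ)/def2-SVP on the data set's geometries. The calculation gives a C6-O7 bond order of 0.68 at the transition state and a C9-C6 bond order of 0.68. These two have opposite tasks, one forming and one breaking, and their shares are these: C6-O7 has made 62% of its change in bond order, and C9-C6 has made 30% of its change in bond order. On the two bonds at C6: the blind forecast that C9-C6 would be further along than C6-O7 at the transition state does not hold: C6-O7 is further along than C9-C6 at the transition state.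

What of the other bond at oxygen? Here C1-O7 has made 59% of its change in bond order at the transition state, and C6-O7 and C1-O7 are about equally far along at the transition state. Within the ring, the bond order of C1-O7 at the transition state, 0.39, is smaller than that of C9-C6, 0.68. For the bond that is double in the enol, the calculation gives a C9-C1 bond order of 1.14 at the transition state. Where does the charge sit in the ring? We find a charge of -0.51 e on O7 next to a charge of 0.31 e on C6, and on the two remaining carbons a charge of 0.09 e on C1 and a charge of 0.04 e on C9. Over the whole ring, on average the three forming and breaking bonds stand at 50% of their change in bond order, and the saddle point is central.

How high is it, then? The convention for energies on this board: unless something else is named, an energy here is an electronic energy at B3LYP-D3/TZVP in the gas phase, and a barrier is counted from the reactant as the data set optimised it on its own. The saddle point and the energies, at B3LYP-D3/TZVP, come from the RGD1 data set, which assigned the saddle point to this reaction with a trained classifier and reports no path followed from it at a DFT level; ours, on the data set's geometries, are the bond orders and charges, at B3LYP-D3(BJ)/def2-SVP. The calculation gives a 71.9 kcal/mol barrier in electronic energy at B3LYP-D3/TZVP in the gas phase (above the reactant as the data set optimised it on its own). On the barrier: the blind forecast of 52.0 kcal/mol for the barrier in electronic energy at B3LYP-D3/TZVP in the gas phase (above the reactant as the data set optimised it on its own) came out 19.9 kcal/mol too low. Setting the two sides next to each other, the calculation gives a reaction energy in electronic energy at B3LYP-D3/TZVP in the gas phase (between the molecules of the two sides, each as the data set optimised it on its own) that comes to 10.8 kcal/mol. For the way back, enol plus imidic acid to the reactant, it gives a reverse barrier of 61.2 kcal/mol in electronic energy at B3LYP-D3/TZVP in the gas phase (above the separate products, each as the data set optimised it on its own).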